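`C/[N+:2]([O-:3])=[CH:9]/c1ccc(F)cc1.FC[C:6]#[CH:4]`

Notes to self, structures before any numbers. On the nitrone, C9 carries one hydrogen and a para-fluorophenyl ring, N2 carries a methyl group, and O3 is the formally negative end. On the alkyne, C6 carries the fluoromethyl group and C4 is the bare terminal carbon with its hydrogen.

The reaction as drawn: `C/[N+:2]([O-:3])=[CH:9]/c1ccc(F)cc1.FC[C:6]#[CH:4]>>C[N:2]1[O:3][CH:4]=[C:6](CF)[C@H:9]1c1ccc(F)cc1`.

The step drawn here, read from left to right, is a 1,3-dipolar cycloaddition of a nitrone to an alkyne.

Reading the drawing, C9-C6 forms and O3-C4 forms, while C9-N2 drops to a single bond. The product is a five-membered ring holding one nitrogen and one oxygen.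

What would the climb cost? The forecaster reasoned that the alkyne must give up a pi bond and that its carbons must bend out of linearity. It thought that the conjugation between nitrone and aryl ring would be lost at some distortion cost. The forecaster reasoned that the new carbon-carbon sigma bond would be strong and that a carbon-carbon double bond would remain in the ring, so it expected an exothermic step.

Now for the height of the saddle point. For everything that comes next, unless something else is named, barriers are counted from the separated molecules and given in electronic energy, in the gas phase, at ωB97M-V/def2-TZVP//B3LYP-D3(BJ)/def2-SVP. The calculation gives a barrier of 11.7 kcal/mol in electronic energy above the separated molecules at ωB97M-V/def2-TZVP//B3LYP-D3(BJ)/def2-SVP in the gas phase. For that height, the blind forecast of 18.0 kcal/mol for the barrier in electronic energy above the separated molecules at ωB97M-V/def2-TZVP//B3LYP-D3(BJ)/def2-SVP in the gas phase came out 6.3 kcal/mol too high.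

Separated molecules are one starting point for the count. The complex of the two partners is another, and counting from it yields a barrier of 18.9 kcal/mol in electronic energy above the complex of the two partners at ωB97M-V/def2-TZVP//B3LYP-D3(BJ)/def2-SVP in the gas phase. Counted from the complex of the two partners the barrier in electronic energy at B3LYP-D3(BJ)/def2-SVP in the gas phase is 9.7 kcal/mol higher than counted from the separated molecules. The depth of the complex is no sharp number here: in a double-zeta basis close partners borrow each other's basis functions, and that lowers both the complex and the transition state by a few kcal/mol against the separated molecules.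

Next question: what happens when the structures stay put and only the method changes? Level after level on the same structures (the saddle point and the minima on both sides, from B3LYP-D3(BJ)/def2-SVP), the barrier in electronic energy above the separated molecules in the gas phase reads 6.7 kcal/mol at B3LYP-D3(BJ)/def2-SVP, 6.0 kcal/mol at B3LYP-D3(BJ)/6-31G(d), 7.5 kcal/mol at M06-2X/6-31G(d), 13.0 kcal/mol at ωB97X-D/6-311+G(d,p) and 11.7 kcal/mol at ωB97M-V/def2-TZVP. Taking the shifts in turn, in electronic energy in the gas phase, the change from B3LYP-D3(BJ)/def2-SVP to B3LYP-D3(BJ)/6-31G(d)//B3LYP-D3(BJ)/def2-SVP moves the barrier, counted from the separated molecules, by 0.7 kcal/mol: the two values count as about the same. Next, in electronic energy in the gas phase, the change from B3LYP-D3(BJ)/def2-SVP to M06-2X/6-31G(d)//B3LYP-D3(BJ)/def2-SVP moves the barrier, counted from the separated molecules, by 0.8 kcal/mol: the two values count as about the same. Third, in electronic energy in the gas phase, the change from B3LYP-D3(BJ)/def2-SVP to ωB97X-D/6-311+G(d,p)//B3LYP-D3(BJ)/def2-SVP raises the barrier, counted from the separated molecules, by 6.3 kcal/mol.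

Solvent models come last. At B3LYP-D3(BJ)/def2-SVP, in electronic energy, a conductor-like polarizable continuum model of acetonitrile in place of the gas phase raises the barrier, counted from the separated molecules, by 4.9 kcal/mol, and at B3LYP-D3(BJ)/def2-SVP, in electronic energy, the SMD (solvation model based on density) continuum model of acetonitrile in place of the gas phase raises the barrier, counted from the separated molecules, by 4.7 kcal/mol. Turning to the second medium, at B3LYP-D3(BJ)/def2-SVP, in electronic energy, a conductor-like polarizable continuum model of toluene in place of the gas phase raises the barrier, counted from the separated molecules, by 2.7 kcal/mol, and at B3LYP-D3(BJ)/def2-SVP, in electronic energy, the SMD (solvation model based on density) continuum model of toluene in place of the gas phase raises the barrier, counted from the separated molecules, by 2.7 kcal/mol.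

That leaves the question of where the step leads. The path ends with a reaction energy that comes to -42.3 kcal/mol in electronic energy between the minima at the two ends of the path at ωB97M-V/def2-TZVP//B3LYP-D3(BJ)/def2-SVP in the gas phase. The step also has a reaction energy that comes to -38.6 kcal/mol in electronic energy between the minima at the two ends of the path at B3LYP-D3(BJ)/def2-SVP in the gas phase. The separate molecules give a reaction energy that comes to -49.5 kcal/mol in electronic energy between the separate, relaxed molecules of the two sides at ωB97M-V/def2-TZVP//B3LYP-D3(BJ)/def2-SVP in the gas phase. The blind forecast of -41.0 kcal/mol for the reaction energy in electronic energy between the separate, relaxed molecules of the two sides at ωB97M-V/def2-TZVP//B3LYP-D3(BJ)/def2-SVP in the gas phase came out 8.5 kcal/mol too high.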